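`FC(F)(F)c1ccc([N:4]=[N+:7]=[N-:3])cc1.COC[C:1]#[CH:2]>>COC[c:1]1[n:3][n:7][n:4](-c2ccc(C(F)(F)F)cc2)[cH:2]1`

`C[Si](C)(C)[N:4]=[N+:7]=[N-:3].COC[C:1]#[CH:2]>>COC[c:1]1[n:3][n:7][n:4]([Si](C)(C)C)[cH:2]1`

Read from left to right, both reactions drawn here are of one class: each is a 1,3-dipolar cycloaddition of an azide to an alkyne.

The 4-(trifluoromethyl)phenyl member and the trimethylsilyl member share the same alkyne, a terminal one whose carbon C1 carries a methoxymethyl group and whose carbon C2 carries a hydrogen. They also share the azide chain of three nitrogen atoms: N4 at the substituted end, N7 in the centre with a formal positive charge, and N3 at the free end with a formal negative charge. Two bonds form in each reaction, N4-C2 and N3-C1, and no bond breaks as drawn. The three nitrogen atoms stay linked in a row, and C1 and C2 stay bonded to each other. The one group that is changed stands on N4, an atom that gains a bond. In the 4-(trifluoromethyl)phenyl member, N4 is bonded to a carbon of a benzene ring, and a trifluoromethyl group sits on the ring carbon opposite that position. In the trimethylsilyl member, N4 is bonded to a silicon atom that carries three methyl groups. Each product is a triazole, a five-membered ring of C1, C2, N4, N7 and N3 with no formal charges. In that ring, N4 keeps its group and has C2 as a neighbour, and C2 keeps its hydrogen. C1 has N3 as a neighbour and keeps the methoxymethyl group.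

Gaps of 1.0 kcal/mol or less are left uncalled; for either member a barrier is the height above the separated molecules; one set of geometries, from B3LYP-D3(BJ)/def2-SVP, serves both levels; all barriers here are electronic energies in the gas phase.

The barriers at B3LYP-D3(BJ)/def2-SVP are 12.6 kcal/mol for the 4-(trifluoromethyl)phenyl member and 15.0 kcal/mol for the trimethylsilyl member: the two lie 2.4 kcal/mol apart, and the 4-(trifluoromethyl)phenyl member has the lower barrier.

At ωB97M-V/def2-TZVP, the 4-(trifluoromethyl)phenyl member has a barrier of 18.7 kcal/mol and the trimethylsilyl member one of 20.4 kcal/mol; the gap is 1.7 kcal/mol, and the lower barrier is the 4-(trifluoromethyl)phenyl member's.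

The change from B3LYP-D3(BJ)/def2-SVP to ωB97M-V/def2-TZVP moves the 4-(trifluoromethyl)phenyl member's barrier by +6.1 kcal/mol and the trimethylsilyl member's by +5.4 kcal/mol; the gap, the trimethylsilyl member's barrier less the 4-(trifluoromethyl)phenyl member's, goes from +2.4 kcal/mol to +1.7 kcal/mol: a move of 0.7 kcal/mol.

With 420 pairs of 327 reactions of this class counted, by size, the median move is 6.0 kcal/mol for a barrier and 0.4 kcal/mol for a gap, and eight gaps of ten move by 0.7 kcal/mol or less; among the 226 pairs with a called gap at B3LYP-D3(BJ)/def2-SVP the order is the same at ωB97M-V/def2-TZVP for 192, the other way round for 1 and too close to call for 33; this pair is one of those counted.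

When a further pair of the class is taken up, the gap at B3LYP-D3(BJ)/def2-SVP carries over to ωB97M-V/def2-TZVP as it is, within 0.7 kcal/mol in eight cases of ten; against a gap's 0.4 kcal/mol, a barrier's own median move is 6.0 kcal/mol: twice as much or more; these numbers are on the change of level alone, not on how true either level is.

This pair's gap moves by 0.7 kcal/mol, within the 0.7 kcal/mol that eight of ten keep; the pair's order holds: the 4-(trifluoromethyl)phenyl member has the lower barrier at B3LYP-D3(BJ)/def2-SVP and at ωB97M-V/def2-TZVP.

How often such an estimate holds was counted on some computed cases of the class; for further cases it may hold less often.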